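Let us write up what has to happen at the board. The bonds we have to make in `C1C[N+:6]([O-:9])=[CH:8]C1.COC[C:7]#[N:4]>>COC[C:7]1=[N:4][C@H:8]2CCC[N:6]2[O:9]1` are C8-N4 and O9-C7. No bond breaks outright in the drawing. C8-N6 drops to a single bond, and N4-C7 goes from a triple bond to a double bond. Atoms C7, N4, C8, N6 and O9 end up in a new ring of five atoms, fused to the ring that the left-hand partner brings along.

The step drawn here, read from left to right, is a 1,3-dipolar cycloaddition of a nitrone to a nitrile.

How high is the barrier of this step? Which kind of energy do we quote for it, and from which zero do we count?

To begin, what follows is electronic energy at ωB97M-V/def2-TZVP on geometries from B3LYP-D3(BJ)/def2-SVP in the gas phase wherever nothing else is named, with each barrier counted from the separated molecules. On that footing we write a barrier in electronic energy above the separated molecules at ωB97M-V/def2-TZVP//B3LYP-D3(BJ)/def2-SVP in the gas phase that comes to 9.3 kcal/mol.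

Zero-point energy is the vibrational energy that a molecule keeps even in its lowest state. Taking that term in, we write a barrier in electronic energy with zero-point energy above the separated molecules at ωB97M-V/def2-TZVP//B3LYP-D3(BJ)/def2-SVP in the gas phase that comes to 10.7 kcal/mol. Enthalpy comes next, with a barrier in enthalpy above the separated molecules at ωB97M-V/def2-TZVP//B3LYP-D3(BJ)/def2-SVP in the gas phase that comes to 10.1 kcal/mol. Free energy is the next column on the board, and there we have a barrier in free energy (harmonic, 1 atm) above the separated molecules at ωB97M-V/def2-TZVP//B3LYP-D3(BJ)/def2-SVP in the gas phase that comes to 23.0 kcal/mol. Treating the low modes differently brings us to a barrier in free energy (low modes after Grimme, 1 atm) above the separated molecules at ωB97M-V/def2-TZVP//B3LYP-D3(BJ)/def2-SVP in the gas phase that comes to 23.8 kcal/mol. Then we change the standard state, and the board carries a barrier in free energy (harmonic, 1 M) above the separated molecules at ωB97M-V/def2-TZVP//B3LYP-D3(BJ)/def2-SVP in the gas phase that comes to 21.1 kcal/mol beside a barrier in free energy (low modes after Grimme, 1 M) above the separated molecules at ωB97M-V/def2-TZVP//B3LYP-D3(BJ)/def2-SVP in the gas phase that comes to 21.9 kcal/mol.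

Now the zero of the count. Two partners can start apart, as separated molecules, or from the complex that they form. From that complex we have a barrier in electronic energy above the complex of the two partners at ωB97M-V/def2-TZVP//B3LYP-D3(BJ)/def2-SVP in the gas phase that comes to 19.1 kcal/mol. The same zero carries a barrier in free energy (harmonic, 1 atm) above the complex of the two partners at ωB97M-V/def2-TZVP//B3LYP-D3(BJ)/def2-SVP in the gas phase that comes to 22.3 kcal/mol. How far apart do the two zeros lie? Counted from the complex of the two partners the barrier in electronic energy at B3LYP-D3(BJ)/def2-SVP in the gas phase is 11.3 kcal/mol higher than counted from the separated molecules. Keep basis-set superposition in mind: with a double-zeta basis, partners that sit close use each other's basis functions, so the complex and the saddle point both come out a few kcal/mol too low relative to the separated molecules.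

Where does the step lead? The path ends with a -19.3 kcal/mol reaction energy in electronic energy between the minima at the two ends of the path at ωB97M-V/def2-TZVP//B3LYP-D3(BJ)/def2-SVP in the gas phase. We also note a -16.8 kcal/mol reaction energy in electronic energy between the minima at the two ends of the path at B3LYP-D3(BJ)/def2-SVP in the gas phase.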